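Two new bonds have to be made in `CS(=O)(=O)[C:5]([CH:2]=[CH2:6])=[CH2:8].C1CC([CH:1]=[O:7])C1>>CS(=O)(=O)[C:5]1=[CH:2][CH2:6][O:7][C@H:1](C2CCC2)[CH2:8]1`: C8-C1 and C6-O7.

Which atoms are these? C8 and C6 are the two methylene ends of the diene, C1 is the aldehyde carbon and O7 is its oxygen. What else has to change in the drawing? C1-O7 drops to a single bond, C8-C5 drops to a single bond and C2-C6 drops to a single bond, while C5-C2 rises to a double bond. The atoms C5, C2, C6, O7, C1 and C8 make up the new ring of the drawn product, which carries the sulfonyl group on C5 and the cyclobutyl group on C1.

As drawn, from left to right, this step is a hetero-Diels-Alder reaction of a diene with a heterodienophile.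

Where do the structures of this step come from? The saddle point and the minima on both sides were optimised at B3LYP-D3(BJ)/def2-SVP in the gas phase. At the saddle point the reacting atoms form a ring of six atoms, and the transition state is endo, with the cyclobutyl group as the reference group. Every other level in this text is a single point on those geometries.

What, then, does a change of level do to the barrier of this step? Unless something else is named, an energy here is an electronic energy at B3LYP-D3(BJ)/def2-SVP in the gas phase and a barrier is counted from the separated molecules.

Start with the levels that share their basis set with the geometry's own. Going from B3LYP-D3(BJ)/def2-SVP to B3LYP/def2-SVP//B3LYP-D3(BJ)/def2-SVP, in electronic energy in the gas phase, raises the barrier, counted from the separated molecules, by 9.8 kcal/mol. On that basis set, with another name in front of it, going from B3LYP-D3(BJ)/def2-SVP to ωB97X-D/def2-SVP//B3LYP-D3(BJ)/def2-SVP, in electronic energy in the gas phase, raises the barrier, counted from the separated molecules, by 4.1 kcal/mol.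

Two levels remain, each with a basis set of its own. Going from B3LYP-D3(BJ)/def2-SVP to M06-2X/6-311+G(d,p)//B3LYP-D3(BJ)/def2-SVP, in electronic energy in the gas phase, raises the barrier, counted from the separated molecules, by 5.9 kcal/mol. For the last of them, going from B3LYP-D3(BJ)/def2-SVP to ωB97M-V/def2-TZVP//B3LYP-D3(BJ)/def2-SVP, in electronic energy in the gas phase, raises the barrier, counted from the separated molecules, by 7.5 kcal/mol.

How high is the barrier at each level? The calculation starts from a 15.0 kcal/mol barrier at B3LYP-D3(BJ)/def2-SVP in the gas phase, in electronic energy, above the separated molecules. Beside it stands a 24.8 kcal/mol barrier at B3LYP/def2-SVP//B3LYP-D3(BJ)/def2-SVP in the gas phase, in electronic energy, above the separated molecules. Then comes a 19.1 kcal/mol barrier at ωB97X-D/def2-SVP//B3LYP-D3(BJ)/def2-SVP in the gas phase, in electronic energy, above the separated molecules. Next in the list is a 20.9 kcal/mol barrier at M06-2X/6-311+G(d,p)//B3LYP-D3(BJ)/def2-SVP in the gas phase, in electronic energy, above the separated molecules. The list closes with a 22.5 kcal/mol barrier at ωB97M-V/def2-TZVP//B3LYP-D3(BJ)/def2-SVP in the gas phase, in electronic energy, above the separated molecules.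

And what of the whole step, from the two starting molecules to the ring? The same levels in the same order apply here. The computed values open with a -31.9 kcal/mol reaction energy at B3LYP-D3(BJ)/def2-SVP in the gas phase, in electronic energy, between the separate, relaxed molecules of the two sides. Beside it stands a -25.9 kcal/mol reaction energy at B3LYP/def2-SVP//B3LYP-D3(BJ)/def2-SVP in the gas phase, in electronic energy, between the separate, relaxed molecules of the two sides. Then comes a -37.9 kcal/mol reaction energy at ωB97X-D/def2-SVP//B3LYP-D3(BJ)/def2-SVP in the gas phase, in electronic energy, between the separate, relaxed molecules of the two sides. Next in the list is a -33.0 kcal/mol reaction energy at M06-2X/6-311+G(d,p)//B3LYP-D3(BJ)/def2-SVP in the gas phase, in electronic energy, between the separate, relaxed molecules of the two sides. The list closes with a -32.5 kcal/mol reaction energy at ωB97M-V/def2-TZVP//B3LYP-D3(BJ)/def2-SVP in the gas phase, in electronic energy, between the separate, relaxed molecules of the two sides.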